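Which way round does `[N-]=[N+]=O` add across `C/C=C\C1CCC1`, and what barrier does each orientation have?

Good question, and it pays to take it slowly, starting with what the drawings show. In `[N-:3]=[N+:7]=[O:6]` a chain of three atoms runs from the terminal nitrogen N3 through the central nitrogen N7 to the terminal oxygen O6. N3 bears the formal negative charge and N7 the formal positive one. In `C/[CH:1]=[CH:9]\C1CCC1` the double bond joins C1 and C9. C1 carries a methyl group and C9 carries a cyclobutyl group, a four-membered carbon ring. The two groups are drawn cis, and each alkene carbon also keeps one hydrogen.

Now look at the fork. The two ends of the chain must each find an alkene carbon, and there are two ways to lay the chain down. On each path two bonds form. Path 2 is drawn as `[N-:3]=[N+:7]=[O:6].C/[CH:1]=[CH:9]\C1CCC1>>C[C@@H:1]1[N:3]=[N:7][O:6][C@@H:9]1C1CCC1`. Here O6-C9 forms and N3-C1 forms, placing the methyl carbon on the nitrogen end and the cyclobutyl carbon on the oxygen end. Path 1 is drawn as `[N-:3]=[N+:7]=[O:6].C/[CH:1]=[CH:9]\C1CCC1>>C[C@H:1]1[O:6][N:7]=[N:3][C@H:9]1C1CCC1`. Here O6-C1 forms and N3-C9 forms, placing the cyclobutyl carbon on the nitrogen end and the methyl carbon on the oxygen end. Both products hold a five-membered ring of C1, C9, O6, N7 and N3, with a double bond between the two nitrogens. In both, C1-C9 drops to a single bond and O6-N7 drops to a single bond.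

Before any calculation, what might one guess from these structures? The forecaster reasoned that the alkene would act as the electron-rich partner and, probably mistakenly, that N3 would reach the alkene carbon best able to carry positive character, a carbon that usually takes the oxygen end instead. The forecaster reasoned that cyclobutyl would be a somewhat better donor than methyl, so that C9 would be that carbon. The forecaster judged that pairing the cyclobutyl carbon with the nitrogen end would carry a small penalty, but that the supposed electronic preference would outweigh it. The forecaster expected that path 1 would have the lower barrier.

The level is ωB97M-V/def2-TZVP//B3LYP-D3(BJ)/def2-SVP in the gas phase, the energies are given in electronic energy and a barrier is counted from the separated molecules, unless something else is named. On the two barriers: the blind forecast that path 1 would have the lower barrier does not hold: the barrier in electronic energy above the separated molecules at ωB97M-V/def2-TZVP//B3LYP-D3(BJ)/def2-SVP in the gas phase on path 1, 27.5 kcal/mol, and that on path 2, 27.3 kcal/mol, are about the same.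

Let us follow each path to its transition state, where the reacting atoms form a ring of five atoms. The optimised structure on path 2 has lengths of 2.12 Å for O6-C9 and 2.01 Å for N3-C1 at the transition state of path 2. Path 1 has lengths of 2.10 Å for O6-C1 and 2.03 Å for N3-C9 at the transition state of path 1. Keep in mind that each pair names different atoms, since the chain lies the other way round.

How far have the forming bonds come? Here by bond order is meant the Wiberg bond order in the IAO basis, at B3LYP-D3(BJ)/def2-SVP. On that scale, the two paths are about the same in the mean share of their change in bond order that the two forming bonds have made and the synchronicity, all at the transition state. And where on the path do these structures lie? The transition state is early in both paths.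

Next, how far apart do the two paths stand? The barrier in electronic energy above the separated molecules at ωB97M-V/def2-TZVP//B3LYP-D3(BJ)/def2-SVP in the gas phase of path 2 and that of path 1 lie 0.2 kcal/mol apart, which counts as about the same. Path 2 and path 1 lie too close to name a winner.

Now turn to the two ring products, each measured against the same starting molecules. In the calculation, the reaction energy in electronic energy between the separate, relaxed molecules of the two sides at ωB97M-V/def2-TZVP//B3LYP-D3(BJ)/def2-SVP in the gas phase on path 1, -14.5 kcal/mol, and that on path 2, -14.4 kcal/mol, are about the same.

One last pair comes from the geometry calculations themselves: the barrier in electronic energy above the separated molecules at B3LYP-D3(BJ)/def2-SVP in the gas phase on path 1, 22.2 kcal/mol, and that on path 2, 21.9 kcal/mol, are about the same.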